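`C/[C:6]([OH:9])=[C:7](\C)[C:1](N)=O`

In the reactant, C6 carries a hydroxyl group, whose oxygen is O9, and a methyl group, while C7 carries a methyl group and C1, the carbonyl carbon of a primary amide group; C6 and C7 are joined by a double bond, and as drawn the hydroxyl group and the amide group stand on the same side of it, as do the two methyl groups: `C/[C:6]([OH:9])=[C:7](\C)[C:1](N)=O>>C[C:6]#[C:7]C.N[C:1](=O)[OH:9]`. A class here gathers steps in which the same bonds change; in this step a carbon-oxygen bond forms, a carbon-carbon bond breaks, a carbon-oxygen bond breaks and a carbon-carbon double bond becomes a triple bond; its fellow members are steps that start from one molecule, from a public data set, recomputed here. Membership goes by the changing bonds and by which of them share an atom, not by what else the molecule bears; the largest member has 10 non-hydrogen atoms. The single reactant is an enol with an amide group on its double bond, and neither C6 nor C7 bears a hydrogen atom. It splits into two molecules. One bond forms and two bonds break: O9 leaves C6 as C6-O9 breaks, and C1-O9 forms, so the hydroxyl group passes from C6 to the carbonyl carbon. C1-C7 breaks as well, which detaches the amide carbon from C7. At the saddle point C1, C7, C6 and O9 form a ring of four atoms. New in the products are the triple bond between C6 and C7, each of which now bears one methyl group alone, in the alkyne `CC#CC`, and the hydroxyl group on C1, which now stands beside the amino group and the carbonyl oxygen in carbamic acid, `NC(=O)O`. On geometries from B3LYP-D3(BJ)/def2-SVP throughout: electronic energies in the gas phase, with barriers from the minimum at the reactant end of the path. This step's barrier reads 96.4 kcal/mol at M06-2X/def2-TZVP and 94.1 kcal/mol at ωB97M-V/def2-TZVP, a move by -2.3 kcal/mol. That move has a median of -2.3 kcal/mol in its class (87 steps computed alike) and runs from -3.5 kcal/mol to -1.5 kcal/mol in eight of ten: this step lies inside that span. What carries over to a next step computed alike is the barrier at M06-2X/def2-TZVP plus the class's median, with an allowance of 1.2 kcal/mol, as an estimate of the barrier at ωB97M-V/def2-TZVP: in the class itself that held for eight of ten or more of the steps. If nothing is added, this step's barrier at M06-2X/def2-TZVP is 2.3 kcal/mol off the one at ωB97M-V/def2-TZVP; the class's median added gives a sum of 94.1 kcal/mol, 0.0 kcal/mol away: within the allowance. This step belongs to the 87 steps counted.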